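A: Start from `[CH2:4]=[CH:11][CH2:13][O:6][c:1]1[cH:3][cH:8][cH:7][c:12](C(=O)OC)[cH:10]1`. An allyl ether hangs on ring carbon C1 through O6, and a methyl ester sits on C12. Between C1 and C12 lies C10, a ring carbon that carries a hydrogen.
B: And the allyl chain, atom by atom?
A: O6 is bonded to the methylene C13, then comes C11, then the terminal methylene C4, with the double bond drawn between C11 and C4.
B: What has to change to reach `[CH2:13]=[CH:11][CH2:4][C@H:10]1[C:1](=[O:6])[CH:3]=[CH:8][CH:7]=[C:12]1C(=O)OC`?
A: C10-C4 forms and O6-C13 breaks. C1-O6 rises to a double bond, C13-C11 rises to a double bond, and C11-C4 drops to a single bond. In the product C10 is a saturated carbon with four different neighbours, flanked by the ketone carbon C1 and the ester-bearing C12.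
B: The ring is redrawn as well?
A: Yes. The product is drawn with double bonds at C3-C8 and C7-C12 and single bonds at C10-C1 and C12-C10. The saddle point located for this step has the chair shape.
B: How high is it, and from where do we count?
A: The convention comes ahead of any number: barriers are counted from the reactant at its lowest located minimum; unless something else is named they are given in electronic energy, in the gas phase, at ωB97M-V/def2-TZVP//B3LYP-D3(BJ)/def2-SVP.
B: Go on.
A: For this step the calculation finds a barrier of 39.7 kcal/mol in electronic energy above the reactant at its lowest located minimum at ωB97M-V/def2-TZVP//B3LYP-D3(BJ)/def2-SVP in the gas phase.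
B: Same geometries, other levels: what does the saddle point cost there?
A: Side by side, with the saddle point and the minima on both sides kept as optimised at B3LYP-D3(BJ)/def2-SVP, the barrier in electronic energy above the reactant at its lowest located minimum in the gas phase comes to 33.4 kcal/mol at B3LYP-D3(BJ)/def2-SVP, 39.2 kcal/mol at M06-2X/6-311+G(d,p), 40.9 kcal/mol at M06-2X/def2-TZVP, 38.2 kcal/mol at ωB97X-D/6-311+G(d,p) and 39.7 kcal/mol at ωB97M-V/def2-TZVP.
B: How does each stand against the level of the geometry itself?
A: Take them in turn; set against B3LYP-D3(BJ)/def2-SVP, M06-2X/6-311+G(d,p)//B3LYP-D3(BJ)/def2-SVP raises the barrier, counted from the reactant at its lowest located minimum, by 5.8 kcal/mol, both in electronic energy in the gas phase.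
B: The same functional in the other basis?
A: There, set against B3LYP-D3(BJ)/def2-SVP, M06-2X/def2-TZVP//B3LYP-D3(BJ)/def2-SVP raises the barrier, counted from the reactant at its lowest located minimum, by 7.4 kcal/mol, both in electronic energy in the gas phase.
B: And the remaining one?
A: Finally, set against B3LYP-D3(BJ)/def2-SVP, ωB97X-D/6-311+G(d,p)//B3LYP-D3(BJ)/def2-SVP raises the barrier, counted from the reactant at its lowest located minimum, by 4.8 kcal/mol, both in electronic energy in the gas phase.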